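Question: how high is the barrier of the step `C1C[C:8](=[CH2:2])[C:9]1=[CH2:4].c1cncc(C[CH:1]=[O:7])c1>>c1cncc(C[C@H:1]2[CH2:4][C:9]3=[C:8](CC3)[CH2:2][O:7]2)c1`, and how far does that number differ from one level of theory to another?

Two new bonds have to be made, C4-C1 and C2-O7, and no bond is lost outright. C1-O7 drops to a single bond, as do C4-C9 and C8-C2, while C9-C8 rises to a double bond. In the drawn reactants, C8 and C9 are neighbours in a four-membered ring, and each carries an exocyclic methylene end, C2 on C8 and C4 on C9. C1 is the aldehyde carbon, double-bonded to O7, and a methylene group links it to the pyridine ring. In the drawn product the four-membered ring is still there, now with C9-C8 as one of its bonds, and a new six-membered ring runs through C1, C4, C9, C8, C2 and O7.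

As drawn, from left to right, this step is a hetero-Diels-Alder reaction of a diene with a heterodienophile.

At the saddle point the reacting atoms form a ring of six atoms, and the transition state is endo. The saddle point and the minima on both sides were optimised at B3LYP-D3(BJ)/def2-SVP in gas phase, and every other level below is a single point on those structures. Three such levels are open. What does each of them do to the barrier? How high is the barrier at each? And what is the reaction energy at each? What follows is electronic energy at B3LYP-D3(BJ)/def2-SVP in the gas phase, with each barrier counted from the separated molecules, wherever nothing else is named.

The first of the other levels keeps the density functional of the optimisation and takes another basis set. In electronic energy in the gas phase, the change from B3LYP-D3(BJ)/def2-SVP to B3LYP-D3(BJ)/6-31G(d)//B3LYP-D3(BJ)/def2-SVP moves the barrier, counted from the separated molecules, by 0.7 kcal/mol: the two values count as about the same. Next comes a level that differs in both density functional and basis set. In electronic energy in the gas phase, the change from B3LYP-D3(BJ)/def2-SVP to PBE0-D3(BJ)/def2-TZVP//B3LYP-D3(BJ)/def2-SVP moves the barrier, counted from the separated molecules, by 0.7 kcal/mol: the two values count as about the same. The third keeps the basis set of the optimisation and differs in density functional. In electronic energy in the gas phase, the change from B3LYP-D3(BJ)/def2-SVP to ωB97X-D/def2-SVP//B3LYP-D3(BJ)/def2-SVP raises the barrier, counted from the separated molecules, by 2.9 kcal/mol.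

Now the barriers themselves, in the same order of levels. Keeping the structures of the saddle point and of the minima on both sides as B3LYP-D3(BJ)/def2-SVP gave them, the barrier in electronic energy above the separated molecules in the gas phase is 18.5 kcal/mol at B3LYP-D3(BJ)/def2-SVP, 17.8 kcal/mol at B3LYP-D3(BJ)/6-31G(d), 19.2 kcal/mol at PBE0-D3(BJ)/def2-TZVP and 21.4 kcal/mol at ωB97X-D/def2-SVP.

The reaction energies remain, between the drawn reactants and the drawn product, taken in the same order. For the step as drawn, the calculation gives a reaction energy of -24.3 kcal/mol in electronic energy between the separate, relaxed molecules of the two sides at B3LYP-D3(BJ)/def2-SVP in the gas phase. Next in the order comes a reaction energy of -24.1 kcal/mol in electronic energy between the separate, relaxed molecules of the two sides at B3LYP-D3(BJ)/6-31G(d)//B3LYP-D3(BJ)/def2-SVP in the gas phase. Then comes a reaction energy of -28.1 kcal/mol in electronic energy between the separate, relaxed molecules of the two sides at PBE0-D3(BJ)/def2-TZVP//B3LYP-D3(BJ)/def2-SVP in the gas phase. The final value in the order is a reaction energy of -30.1 kcal/mol in electronic energy between the separate, relaxed molecules of the two sides at ωB97X-D/def2-SVP//B3LYP-D3(BJ)/def2-SVP in the gas phase.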